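Where between reactants and product does the transition state of `COC(C[C:6][F:7])OC.CC[SiH3:4]>>CC[SiH2:4][C@H:6](CC(OC)OC)[F:7]` lie, and how high is it?

As drawn, from left to right, this step is an insertion of a singlet carbene into the Si-H bond of a hydrosilane. Partner A is `COC(C[C:6][F:7])OC`, which bears C6 and F7, and partner B is `CC[SiH3:4]`, which bears Si4 and H4.

Start from the drawing. In partner A, C6 carries two substituents: F7 and a methylene group, and that methylene group leads on to a carbon bearing two methoxy groups. In partner B, Si4 carries an ethyl group and three hydrogens, one of them H4. In the product, C6 has four substituents: F7, the methylene group, Si4 and the former H4. Si4 keeps its ethyl group and the two other hydrogens. Three bonds have to change: C6-Si4 forms, C6-H4 forms, and Si4-H4 breaks. Both new bonds end on C6, and H4 moves from Si4 to C6 in the same step. The methoxy groups stand on the carbon next but one to C6, and their bonds stay as drawn.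

Three questions are open. How long are the three bonds at the saddle point, how far has each come, and which partner gives electrons?

The optimised structure has 2.60 Å for C6-Si4 and 2.03 Å for C6-H4 and 1.51 Å for Si4-H4 at the transition state. The ends of the path supply the comparison: an Si4-H4 distance of 1.49 Å at the reactant end of the path, then a C6-Si4 distance of 1.92 Å at the product end of the path and a C6-H4 distance of 1.11 Å. Which motion carries the system across the saddle point? The saddle point has a single imaginary frequency of 128i cm-1. C6-Si4 makes up 53% of the stretching of the three forming and breaking bonds in the imaginary mode, C6-H4 makes up 47% of the stretching of the three forming and breaking bonds in the imaginary mode, and Si4-H4 makes up 0% of the stretching of the three forming and breaking bonds in the imaginary mode.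

To put the bonds on a common scale, charges are IAO charges and bond orders are Wiberg bond orders in the IAO basis, at B3LYP-D3(BJ)/def2-SVP. How far has each of them come? C6-Si4 stands at 21% of its change in bond order at the transition state, C6-H4 stands at 14% of its change in bond order, and Si4-H4 stands at 15% of its change in bond order. Between the two new bonds at C6, the bond order of C6-H4 at the transition state, 0.13, is smaller than that of C6-Si4, 0.20. For the hydrogen on its way across, Si4-H4 and C6-H4 are about equally far along at the transition state. The drawing shows C6-F7 as a single bond on both sides; the calculation has a bond order of 1.11 for C6-F7 at the transition state. Where does that place the saddle point on the path? The three forming and breaking bonds have made 16% of their change in bond order on average, and this is an early transition state.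

Which partner gives electrons? Two orbital pairings are open to the partners. The gap from the HOMO of partner A to the LUMO of partner B at B3LYP-D3(BJ)/def2-SVP, 7.2 eV, is larger than the gap from the HOMO of partner B to the LUMO of partner A at B3LYP-D3(BJ)/def2-SVP, 6.2 eV. In the charges, partner B has given up 0.04 e of charge at the transition state and partner A has taken up 0.04 e of charge at the transition state. On Si4 the calculation has 0.62 e on Si4 at the reactant end of the path and 0.67 e on Si4 at the transition state.

That leaves the height. Unless something else is named, an energy here is an electronic energy at ωB97X-D/def2-SVP on geometries from B3LYP-D3(BJ)/def2-SVP in the gas phase and a barrier is counted from the separated molecules. The step has a barrier of -3.1 kcal/mol above the separated molecules, in electronic energy at ωB97X-D/def2-SVP//B3LYP-D3(BJ)/def2-SVP in the gas phase. It also has a barrier of 2.5 kcal/mol above the complex of the two partners, in electronic energy at ωB97X-D/def2-SVP//B3LYP-D3(BJ)/def2-SVP in the gas phase. Counted from the separated molecules this barrier is negative: the two first bind to a complex 5.6 kcal/mol below them, and the saddle point still lies below where they started. The depth of the complex is no sharp number here: in a double-zeta basis close partners borrow each other's basis functions, and that lowers both the complex and the transition state by a few kcal/mol against the separated molecules.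

Where does the step end? The path closes with a reaction energy that comes to -87.7 kcal/mol between the separate, relaxed molecules of the two sides, in electronic energy at ωB97X-D/def2-SVP//B3LYP-D3(BJ)/def2-SVP in the gas phase.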